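`Br[C:4]([CH:8]=[CH2:9])=[CH2:1].O=C1C=CC(=O)[CH:3]=[C:6]1Cl>>O=C1C=CC(=O)[C@@H:3]2[CH2:9][CH:8]=[C:4](Br)[CH2:1][C@:6]12Cl`

`F[C:4]([CH:8]=[CH2:9])=[CH2:1].O=C1C=CC(=O)[CH:3]=[C:6]1Cl>>O=C1C=CC(=O)[C@H:3]2[CH2:9][CH:8]=[C:4](F)[CH2:1][C@@:6]12Cl`

The two reactions drawn here belong to one class: read from left to right, each is a Diels-Alder reaction.

One atom separates the two drawings: the bromo member carries bromine on C4 of the diene, and the fluoro member carries fluorine there. The rest of the drawing is common to both, except that the products are drawn with opposite handedness; the hand is arbitrary, as each reaction gives both mirror images of its product. Each diene is a chain of four carbons in the sequence C1, C4, C8, C9, with one double bond between C1 and C4 and another between C8 and C9. The partner in both members is a quinone: a six-membered carbon ring with two carbonyl groups, with a chlorine on C6 and a hydrogen on C3, and a double bond joining these two atoms. Two bonds form, C9-C3 and C1-C6, and no atoms part company. C4-C1 drops to a single bond, as do C9-C8 and C3-C6, and C8-C4 rises to a double bond. The changed halogen stands on C4, which forms no new bond itself; C4 is directly bonded to C1, an atom that does. Each product has two six-membered rings fused along C3-C6. The new ring holds C3, C9, C8, C4, C1 and C6, with the halogen on its remaining double bond and the chlorine on C6. The old ring keeps both carbonyl groups and its other double bond.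

Which barrier is the lower is said only for gaps over 1.0 kcal/mol; the kind of energy and the medium stay the same throughout: electronic energy, in the gas phase; a barrier means, for both members, the height above the separated molecules; no structure is optimised anew for either level: the geometries are those of B3LYP-D3(BJ)/def2-SVP.

The bromo member's barrier stands at 7.6 kcal/mol and the fluoro member's at 9.3 kcal/mol at B3LYP-D3(BJ)/def2-SVP: the bromo member has the lower barrier, by 1.7 kcal/mol.

The bromo member comes to a barrier of 14.6 kcal/mol at ωB97M-V/def2-TZVP, the fluoro member to one of 15.9 kcal/mol: the bromo member has the lower barrier, by 1.3 kcal/mol.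

With the change of level the bromo member's barrier moves by +7.0 kcal/mol and the fluoro member's by +6.6 kcal/mol; the fluoro member's barrier less the bromo member's makes a gap of +1.7 kcal/mol before the change and of +1.3 kcal/mol after, a move of 0.4 kcal/mol.

Over 3,504 counted pairs, made of 3,747 reactions of this class, 6.8 kcal/mol is the median size of a barrier's move and 0.4 kcal/mol that of a gap's; eight of ten gaps move by 0.8 kcal/mol or less; among the 2,050 pairs with a called gap at B3LYP-D3(BJ)/def2-SVP the order is the same at ωB97M-V/def2-TZVP for 1,708, the other way round for 3 and too close to call for 339; this pair is among those counted.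

Where a further pair of the class comes in, the gap at ωB97M-V/def2-TZVP is estimated as the gap at B3LYP-D3(BJ)/def2-SVP, plus or minus 0.8 kcal/mol in eight cases of ten; a single barrier is another matter: its median move, 6.8 kcal/mol, is at least twice the gap's, 0.4 kcal/mol; how true either level is lies outside these numbers.

Worked on this pair: a move of 0.4 kcal/mol, within the allowance of 0.8 kcal/mol; the pair's order holds: the bromo member has the lower barrier at B3LYP-D3(BJ)/def2-SVP and at ωB97M-V/def2-TZVP.

How often such an estimate holds was counted on some computed cases of the class; for further cases it may hold less often.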